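`FC(F)[C:9]1=[CH:1]CCCC1.C[C:2](=[O:3])[O:5][OH:4]`

Notes to self on this step. The left-hand molecule has a six-membered ring. C9 carries the difluoromethyl group and a ring methylene, and it has no hydrogen of its own. C1, its partner in the double bond, carries one hydrogen and a ring methylene. On the other molecule, C2 carries a methyl group and is double-bonded to O3 and single-bonded to O5. O5 is bonded to O4, and O4 carries H4. Read along the chain, that gives H4, O4, O5, C2, O3, so H4 and O3 belong to the same molecule.

The reaction as drawn: `FC(F)[C:9]1=[CH:1]CCCC1.C[C:2](=[O:3])[O:5][OH:4]>>FC(F)[C@:9]12CCCC[C@H:1]1[O:4]2.C[C:2]([OH:3])=[O:5]`

As drawn, from left to right, this step is an epoxidation of an alkene by a peracid (the Prilezhaev reaction).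

Reading the two sides against each other: C9-O4 and C1-O4 form, H4-O3 forms, and O4-H4 and O4-O5 break. C9-C1 drops to a single bond. C2-O3 drops to a single bond, and O5-C2 rises to a double bond. So O4 passes from one molecule to the other, and H4 stays on the molecule it started on, moved across to O3. The drawn product has a three-membered ring of two carbons and an oxygen, fused to the six-membered ring.

Convention for these notes: unless the sentence names something else, read every energy as electronic energy at B3LYP-D3(BJ)/def2-SVP in the gas phase and every barrier as measured from the complex of the two partners. Likewise, bond orders are Wiberg bond orders in the IAO basis.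

Take O4 and its distances to C9 and C1: at 1% of the stretch of the path in which the bonds change, the electronic energy at B3LYP-D3(BJ)/def2-SVP in the gas phase is 8.4 kcal/mol above the complex of the two partners, with C9-O4 at 2.37 Å (bond order 0.05), C1-O4 at 2.48 Å (0.05), H4-O3 at 1.72 Å (0.10), O4-H4 at 0.99 Å (0.75), O4-O5 at 1.50 Å (0.89).

Where does the transition state lie? 39% of the stretch of the path in which the bonds change lies before the transition state. The climb to it comes out as a 17.6 kcal/mol barrier above the complex of the two partners, in electronic energy at B3LYP-D3(BJ)/def2-SVP in the gas phase. Beside it stands a 27.5 kcal/mol barrier above the complex of the two partners, in electronic energy at ωB97M-V/def2-TZVP//B3LYP-D3(BJ)/def2-SVP in the gas phase.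

How far have the bonds moved at that saddle point? The several forming and breaking bonds have made 28% of their change in bond order at the transition state, on average: by that measure (under 40% early, over 60% late) it is early; where it lies on the way, in per cent of the stretch, is another measure.

Do the bonds change together or one after the other? Along the path O4-O5 changes before C1-O4, and along the path O4-O5 changes before H4-O3. For H4, along the path H4-O3 and O4-H4 change together. The path has a single stage.

Where does O4-O5 reach the midpoint of its change? O4-O5 is half changed at 39% of the stretch of the path in which the bonds change. And O4-H4? O4-H4 is half changed at 80% of that stretch.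

Now the two bonds at H4, O4-H4 and H4-O3: at 76% of the stretch of the path in which the bonds change, the electronic energy at B3LYP-D3(BJ)/def2-SVP in the gas phase is 1.9 kcal/mol above the complex of the two partners, with C9-O4 at 1.65 Å (bond order 0.72), C1-O4 at 1.83 Å (0.63), H4-O3 at 1.40 Å (0.34), O4-H4 at 1.16 Å (0.51), O4-O5 at 2.20 Å (0.10).

From the point at 76% of that stretch the energy has 58.7 kcal/mol yet to fall to the minimum at the product end of the path. The step comes to a reaction energy of -56.8 kcal/mol between the minima at the two ends of the path, in electronic energy at B3LYP-D3(BJ)/def2-SVP in the gas phase.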